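`[CH2:9]=[S+:2][O-:6].FC(F)(F)[C:7]#[CH:4]>>FC(F)(F)[C:7]1=[CH:4][O:6][S:2][CH2:9]1`

`[CH2:9]=[S+:2][O-:6].c1cncc([C:7]#[CH:4])c1>>c1cncc([C:7]2=[CH:4][O:6][S:2][CH2:9]2)c1`

As drawn, from left to right, either reaction is a 1,3-dipolar cycloaddition of a sulfine (a thiocarbonyl oxide) to an alkyne.

The single change lies on C7 of the alkyne: the trifluoromethyl member carries a trifluoromethyl group there, the 3-pyridyl member a 3-pyridyl group. That group stands directly on a reacting atom, as C7 gains a new bond to C9. The sulfine is the same molecule in both members: methylene carbon C9 is doubly bonded to S2, and S2 carries O6, with a formal positive charge on S2 and a formal negative charge on O6. In each alkyne, C7 is triply bonded to C4, the terminal carbon, which bears a hydrogen. Two bonds form, C9-C7 and O6-C4, and no bond is drawn as breaking. C9-S2 drops to a single bond, and C7-C4 drops to a double bond. The products are uncharged five-membered rings built from C7, C4, O6, S2 and C9, with C9 and O6 both joined to S2. The ring keeps the double bond C7-C4, with the hydrogen on C4 and the varied group on C7. In the 3-pyridyl group, one ring carbon separates the nitrogen from the carbon attached to C7.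

One set of geometries, from B3LYP-D3(BJ)/def2-SVP, serves both levels; the kind of energy and the medium stay the same throughout: electronic energy, in the gas phase; for either member a barrier is the height above the separated molecules; no lower barrier is named where the two lie within 1.0 kcal/mol. The trifluoromethyl member's barrier stands at 17.7 kcal/mol and the 3-pyridyl member's at 23.9 kcal/mol at M06-2X/def2-TZVP: the trifluoromethyl member has the lower one, by 6.2 kcal/mol. For the trifluoromethyl member the barrier at ωB97M-V/def2-TZVP is 17.8 kcal/mol, for the 3-pyridyl member it is 23.9 kcal/mol, a gap of 6.1 kcal/mol with the trifluoromethyl member as the lower. The change from M06-2X/def2-TZVP to ωB97M-V/def2-TZVP moves the trifluoromethyl member's barrier by +0.1 kcal/mol and the 3-pyridyl member's by 0.0 kcal/mol; the gap, the 3-pyridyl member's barrier less the trifluoromethyl member's, goes from +6.2 kcal/mol to +6.1 kcal/mol: a move of 0.1 kcal/mol. Across 566 counted pairs of 461 reactions in this class, the sizes of the moves have these medians: 0.6 kcal/mol for a barrier, 0.2 kcal/mol for a gap; for eight of ten gaps the move is 0.5 kcal/mol or less; counted over the 259 pairs whose gap is called at M06-2X/def2-TZVP: the same order at ωB97M-V/def2-TZVP in 251, the other order in none, too close to call in 8; this pair is among those counted. With a further pair of the class in view, the gap at ωB97M-V/def2-TZVP is usually found within 0.5 kcal/mol of the gap at M06-2X/def2-TZVP; a single barrier is another matter: its median move, 0.6 kcal/mol, is at least twice the gap's, 0.2 kcal/mol; these numbers are on the change of level alone, not on how true either level is. This pair's own move of the gap, 0.1 kcal/mol, lies within the 0.5 kcal/mol of eight in ten; the order of the two holds, with the trifluoromethyl member the lower at M06-2X/def2-TZVP as at ωB97M-V/def2-TZVP.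

How often such an estimate holds was counted on some computed cases of the class; for further cases it may hold less often.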